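`[CH3:8][OH:6].FC(F)[C:4](C1OCCO1)=[O:2]>>[CH2:8]=[O:6].FC(F)[C@H:4](C1OCCO1)[OH:2]`

`[CH3:8][OH:6].FC(F)[C:4](C1CCCC1)=[O:2]>>[CH2:8]=[O:6].FC(F)[C@@H:4](C1CCCC1)[OH:2]`

The two reactions shown share their class: either one, taken from left to right as drawn, is an uncatalysed transfer of two hydrogens from an alcohol to a carbonyl group.

Both reactions hold the same alcohol on the left-hand side, methanol, in which C8 carries H8 and O6 carries H6, and the same formaldehyde on the right-hand side, built from C8 and O6. The other molecule on the left-hand side is a ketone: C4 is the carbonyl carbon, O2 its oxygen, and a difluoromethyl group stands on C4. On the right-hand side that molecule is a secondary alcohol, with the former H8 on C4 and the former H6 on O2. The right-hand side has two bonds that the left-hand side has not, H8-C4 and H6-O2, and H8-C8 and O6-H6 are gone. C8-O6 rises to a double bond, and C4-O2 drops to a single bond. In the 1,3-dioxolan-2-yl member the changed group is a five-membered ring of three carbons and two oxygens, with both oxygens bonded to the ring carbon that links it to the rest of the molecule. In the cyclopentyl member it is a five-membered ring of five carbons. On both sides of each reaction, that linking ring carbon is bonded directly to C4, so the group stands on an atom whose bonds change.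

Reaction energies are ranked with their signs, the more negative being the lower, and not ranked at 1.0 kcal/mol or less apart; structures are not part of the comparison: reactants and products are those of B3LYP-D3(BJ)/def2-SVP, and so are the harmonic frequencies; either member's reaction energy is a difference between the separate, relaxed molecules of the two sides: right-hand side less left-hand side; the level B3LYP-D3(BJ)/def2-SVP and the gas phase are common to the four reaction energies; each free energy is that of ideal gases at 1 atm and 298.15 K.

For the reaction energy in electronic energy the calculation returns -5.6 kcal/mol for the 1,3-dioxolan-2-yl member and 2.6 kcal/mol for the cyclopentyl member: the 1,3-dioxolan-2-yl member is lower in reaction energy by 8.2 kcal/mol.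

In free energy the reaction energy of the 1,3-dioxolan-2-yl member is -4.2 kcal/mol and that of the cyclopentyl member 3.2 kcal/mol, so that the 1,3-dioxolan-2-yl member lies 7.4 kcal/mol lower.

Run the cyclopentyl member's reaction forwards and the 1,3-dioxolan-2-yl member's backwards, on paper: the energy of that exchange is the cyclopentyl member's reaction energy less the 1,3-dioxolan-2-yl member's.

The 1,3-dioxolan-2-yl member's reaction energy shifts by +1.4 kcal/mol between electronic energy and free energy; the cyclopentyl member's shifts by +0.6 kcal/mol: the difference goes from +8.2 kcal/mol to +7.4 kcal/mol, a change of 0.8 kcal/mol.

For this class the count runs over 242 pairs, which draw on 215 reactions: this change of the kind of energy shifts a reaction energy by 0.9 kcal/mol and the difference within a pair by 0.4 kcal/mol, median sizes; in eight pairs out of ten the difference changes by at most 0.9 kcal/mol; for the 153 pairs that can be ranked in electronic energy, the ranking in free energy is the same in 142, reversed in none and too close to call in 11; that count includes this pair.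

If the pair is a new one of this class, the difference in electronic energy is kept as the estimate in free energy, with 0.9 kcal/mol either way covering eight cases out of ten; the lower member stays the lower in 142 of 153 pairs that can be ranked; for a single reaction energy the median shift is 0.9 kcal/mol, two times the difference's 0.4 kcal/mol or more; whether the harmonic treatment is right in itself, these counts do not say.

This pair: a change of 0.8 kcal/mol in the difference, within the 0.9 kcal/mol that covers eight pairs in ten; the 1,3-dioxolan-2-yl member stays the lower member, in electronic energy and in free energy.

How often such an estimate holds was counted on some computed cases of the class; for further cases it may hold less often.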